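We begin at the reactant end of the path, before any bond has started to change, and we put the labelled reaction on the board: `O=[N+]([O-])c1ccc(/[CH:4]=[CH:5]/[CH2:1][SiH3:3])cc1>>O=[N+]([O-])c1ccc([C@H:4]([CH:5]=[CH2:1])[SiH3:3])cc1`. As drawn, from left to right, this step is a 1,3-silyl shift of an allylsilane. On the left, Si3 is bonded to C1, a methylene carbon, and C1 is bonded to C5. C5 is double-bonded to C4, and C4 carries the benzene ring with the nitro group at the opposite ring position. On the right, Si3 is bonded to C4, which carries that same ring, and the double bond joins C5 to C1, now a methylene end. Let us read the two sides against each other. Si3-C4 forms and Si3-C1 breaks. In the same step, C1-C5 rises to a double bond and C5-C4 drops to a single bond. The ring and the nitro group are drawn alike on both sides, so we leave them aside. What stays open is the path itself, and we walk it from this end with our eyes on Si3.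

We fix our terms for that walk. What follows is electronic energy at B3LYP-D3(BJ)/def2-SVP in the gas phase wherever nothing else is named, with each barrier counted from the minimum at the reactant end of the path. Also, by bond order is meant the Wiberg bond order in the IAO basis.

We look at Si3 and its two carbons, C1 and C4. At 1% of the stretch of the path in which the bonds change the electronic energy at B3LYP-D3(BJ)/def2-SVP in the gas phase is 18.5 kcal/mol above the minimum at the reactant end of the path, with Si3-C4 at 2.79 Å (bond order 0.04), Si3-C1 at 1.94 Å (0.82).

Where does the transition state lie? The transition state lies at 54% of the stretch of the path in which the bonds change. How high does that transition state stand? The calculation gives a barrier of 46.6 kcal/mol in electronic energy above the minimum at the reactant end of the path at B3LYP-D3(BJ)/def2-SVP in the gas phase. Beside it stands a barrier of 46.4 kcal/mol in electronic energy above the minimum at the reactant end of the path at ωB97M-V/def2-TZVP//B3LYP-D3(BJ)/def2-SVP in the gas phase. How far have the bond changes come at that saddle point? Judged by how far the bond changes have come at the transition state, 53% on average (under 40% early, over 60% late), the transition state is central; the per cent of the stretch says where it lies on the way, which is another measure.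

Along the path the bonds change in one stage. Do Si3-C1 and Si3-C4 change together or one after the other? Along the path Si3-C1 changes before Si3-C4. Where along the stretch does each of the two reach the midpoint of its change? Si3-C1 reaches half of its change at 35% of the stretch of the path in which the bonds change, and Si3-C4 reaches half of its change at 68% of that stretch. Which of the two has come further at the transition state? At the transition state, Si3-C1 is further along than Si3-C4.

Now we return to Si3, with C4 on one side and C1 on the other. At 97% of the stretch of the path in which the bonds change the electronic energy at B3LYP-D3(BJ)/def2-SVP in the gas phase is 23.0 kcal/mol above the minimum at the reactant end of the path, with Si3-C4 at 1.98 Å (bond order 0.77), Si3-C1 at 2.82 Å (0.04). At 97% of that stretch the path is not yet at its end: the energy there lies 16.3 kcal/mol above the minimum at the product end of the path. The step comes out with a reaction energy of 6.7 kcal/mol in electronic energy between the minima at the two ends of the path at B3LYP-D3(BJ)/def2-SVP in the gas phase.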